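`Clc1ccccc1/[N:6]=[CH:9]/[CH:4]=[N+:5]=[N-:8]`

What has to be made and broken at N6-N8, N6-C9 and C9-C4 in `Clc1ccccc1/[N:6]=[CH:9]/[CH:4]=[N+:5]=[N-:8]>>Clc1ccccc1-[n:6]1[n:8][n:5][cH:4][cH:9]1`?

The step drawn here, read from left to right, is a ring closure of an alpha-diazoimine to a 1,2,3-triazole.

Which molecule stands on the left? It is an open chain of five atoms in the order N6, C9, C4, N5, N8, with the imine nitrogen N6 at one end and the terminal diazo nitrogen N8 at the other. N5 bears the formal positive charge and N8 the formal negative one.

Which molecule stands on the right? It is again a single molecule, built on a ring of five atoms, three of them nitrogen and two of them carbon, and it is drawn with no formal charge.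

Which bonds change? N6-N8 forms and closes the ring; it is the one new bond on the product side, and the drawing marks no bond as broken. N6-C9, a double bond in the chain, drops to a single bond. C9-C4, a single bond in the chain, rises to a double bond. C4-N5, a double bond in the chain, drops to a single bond.

What sits at the reacting atoms? N8, the end of the chain, carries no substituent. N6 carries a chlorophenyl group, with the chlorine on the ring carbon next to the one bonded to N6. C9 and C4 each carry one hydrogen.

Throughout this class one molecule becomes another; the geometries, the harmonic frequencies and the energies all come from one level, B3LYP-D3(BJ)/def2-SVP in the gas phase; a reaction energy here is the product side's energy less the reactant side's, taken between the reactant and the product, each at its lowest located minimum; free energies are for ideal gases at 298.15 K, each species at 1 atm. For this step the calculation gives a reaction energy of -17.2 kcal/mol in electronic energy and of -13.6 kcal/mol in free energy: its correction is +3.6 kcal/mol. The correction splits into +1.4 kcal/mol from zero-point energy and thermal enthalpy and +2.2 kcal/mol from the entropy term. Taking every class together, over 14,077 computed steps in which one molecule becomes another, none larger than 26 non-hydrogen atoms, 0.0 kcal/mol is the median correction, and from -1.7 kcal/mol to +2.8 kcal/mol lie four in five; for any such step of a class not counted here the electronic reaction energy stands as the estimate; margin 2.8 kcal/mol. +3.1 kcal/mol is the median correction of 92 counted steps of this one class; four in five of them lie from +2.3 kcal/mol to +3.7 kcal/mol; this step's own correction lies inside that range. On a further step of the class the estimate of the reaction energy in free energy is its electronic reaction energy plus 3.1 kcal/mol, give or take 0.8 kcal/mol, as far as that range reaches from the median; the two margins come from how far the corrections scatter; the error of the level itself is in neither. Here the rule by the count of molecules leaves -17.2 kcal/mol as it stands, and the calculation gives -13.6 kcal/mol: a gap of 3.6 kcal/mol, outside that rule's margin of 2.8 kcal/mol. Worked with the class's median, -17.2 kcal/mol plus 3.1 kcal/mol comes to -14.1 kcal/mol, 0.5 kcal/mol from the computed -13.6 kcal/mol, inside the class's margin of 0.8 kcal/mol; of the two the class's rule lands nearer.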